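`N#CC[N+:2](=[CH2:6])[CH-:9]/[CH:1]=[CH:4]\[CH3:3]`

H3-C6 has to form and H3-C3 has to break in `N#CC[N+:2](=[CH2:6])[CH-:9]/[CH:1]=[CH:4]\[CH3:3]>>N#CC[N:2]([CH3:6])/[CH:9]=[CH:1]\[CH:4]=[CH2:3]`. As drawn, from left to right, this step is a [1,6] shift of hydrogen from a methyl group, cis to the dipole on the far carbon of the vinyl group, to the methylene end of a vinyl azomethine ylide, giving an N-methyl-1-aminodiene.

What else changes in the drawing? C3 carries three hydrogens in the reactant and two in the product, while C6 carries two in the reactant and three in the product. C3-C4 rises to a double bond, C4-C1 drops to a single bond, and C1-C9 rises to a double bond. N2-C6 drops to a single bond. In the reactant, N2 bears the formal positive charge and C9 the formal negative charge; the product is drawn with neither. The arm on N2 that ends in the cyano group is drawn alike on both sides.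

The saddle point and the minima on both sides were optimised at B3LYP-D3(BJ)/def2-SVP, and every other level in this text is a single point on those structures. How high is the barrier to moving H3 from C3 to C6? What is the reaction energy? And how far do the two numbers differ from level to level?

The setting, unless another is named: electronic energy, B3LYP-D3(BJ)/def2-SVP, the gas phase, with a barrier measured from the reactant at its lowest located minimum. The calculation finds a barrier that comes to 5.2 kcal/mol above the reactant at its lowest located minimum, in electronic energy at B3LYP-D3(BJ)/def2-SVP in the gas phase. Between the two ends of the step it has a -25.2 kcal/mol reaction energy between the reactant and the product, each at its lowest located minimum, in electronic energy at B3LYP-D3(BJ)/def2-SVP in the gas phase.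

Which numbers belong to B3LYP-D3(BJ)/6-31G(d), the level that differs from the geometry's own in its basis set? On those geometries the step has a barrier that comes to 5.1 kcal/mol above the reactant at its lowest located minimum, in electronic energy at B3LYP-D3(BJ)/6-31G(d)//B3LYP-D3(BJ)/def2-SVP in the gas phase. For the two ends of the step, it has a -26.8 kcal/mol reaction energy between the reactant and the product, each at its lowest located minimum, in electronic energy at B3LYP-D3(BJ)/6-31G(d)//B3LYP-D3(BJ)/def2-SVP in the gas phase. In electronic energy in the gas phase, the change from B3LYP-D3(BJ)/def2-SVP to B3LYP-D3(BJ)/6-31G(d)//B3LYP-D3(BJ)/def2-SVP moves the barrier, counted from the reactant at its lowest located minimum, by 0.1 kcal/mol: the two values count as about the same.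

Which numbers belong to PBE0-D3(BJ)/def2-SVP, where the basis set is again that of the geometry's own level? On the same geometries the step has a barrier that comes to 3.5 kcal/mol above the reactant at its lowest located minimum, in electronic energy at PBE0-D3(BJ)/def2-SVP//B3LYP-D3(BJ)/def2-SVP in the gas phase. The two ends of the step stand apart by a -25.7 kcal/mol reaction energy between the reactant and the product, each at its lowest located minimum, in electronic energy at PBE0-D3(BJ)/def2-SVP//B3LYP-D3(BJ)/def2-SVP in the gas phase. In electronic energy in the gas phase, the change from B3LYP-D3(BJ)/def2-SVP to PBE0-D3(BJ)/def2-SVP//B3LYP-D3(BJ)/def2-SVP lowers the barrier, counted from the reactant at its lowest located minimum, by 1.7 kcal/mol.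

And PBE0-D3(BJ)/def2-TZVP, with a different basis set on that same functional? Here the step has a barrier that comes to 5.6 kcal/mol above the reactant at its lowest located minimum, in electronic energy at PBE0-D3(BJ)/def2-TZVP//B3LYP-D3(BJ)/def2-SVP in the gas phase. Its two ends are separated by a -24.8 kcal/mol reaction energy between the reactant and the product, each at its lowest located minimum, in electronic energy at PBE0-D3(BJ)/def2-TZVP//B3LYP-D3(BJ)/def2-SVP in the gas phase. In electronic energy in the gas phase, the change from B3LYP-D3(BJ)/def2-SVP to PBE0-D3(BJ)/def2-TZVP//B3LYP-D3(BJ)/def2-SVP moves the barrier, counted from the reactant at its lowest located minimum, by 0.4 kcal/mol: the two values count as about the same.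

Two levels remain, and they share one basis set. What does M06-2X/6-311+G(d,p) give on the structures of the saddle point and the minima? On those geometries the step has a barrier that comes to 6.7 kcal/mol above the reactant at its lowest located minimum, in electronic energy at M06-2X/6-311+G(d,p)//B3LYP-D3(BJ)/def2-SVP in the gas phase. For the two ends of the step, it has a -28.7 kcal/mol reaction energy between the reactant and the product, each at its lowest located minimum, in electronic energy at M06-2X/6-311+G(d,p)//B3LYP-D3(BJ)/def2-SVP in the gas phase. In electronic energy in the gas phase, the change from B3LYP-D3(BJ)/def2-SVP to M06-2X/6-311+G(d,p)//B3LYP-D3(BJ)/def2-SVP raises the barrier, counted from the reactant at its lowest located minimum, by 1.5 kcal/mol.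

What, finally, does ωB97X-D/6-311+G(d,p) give? On the same geometries the step has a barrier that comes to 5.9 kcal/mol above the reactant at its lowest located minimum, in electronic energy at ωB97X-D/6-311+G(d,p)//B3LYP-D3(BJ)/def2-SVP in the gas phase. The two ends of the step stand apart by a -29.1 kcal/mol reaction energy between the reactant and the product, each at its lowest located minimum, in electronic energy at ωB97X-D/6-311+G(d,p)//B3LYP-D3(BJ)/def2-SVP in the gas phase. In electronic energy in the gas phase, the change from B3LYP-D3(BJ)/def2-SVP to ωB97X-D/6-311+G(d,p)//B3LYP-D3(BJ)/def2-SVP moves the barrier, counted from the reactant at its lowest located minimum, by 0.7 kcal/mol: the two values count as about the same.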